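`Clc1ccccc1[C:9](c1ccccc1Cl)=[O+:6][O-:7].[OH2:4]`

You have to make C9-O4 and O7-H4 here, and you have to break O4-H4. Look at the reaction as drawn: `Clc1ccccc1[C:9](c1ccccc1Cl)=[O+:6][O-:7].[OH2:4]>>Clc1ccccc1[C:9](c1ccccc1Cl)([O:6][OH:7])[OH:4]`. As drawn, from left to right, this step is an addition of the O-H bond of a single water or alcohol molecule across a carbonyl oxide, computed in the gas phase.

What stands on the left? One molecule is the carbonyl oxide `[O-:7][O+:6]=[C:9](c1ccccc1Cl)c1ccccc1Cl`. Its carbon is C9, drawn with a double bond to O6. O6 carries a formal positive charge, and its neighbour O7, the end of the chain, carries a formal negative charge. What else sits at C9? Two chlorophenyl rings, each with its chlorine on the ring carbon next to the one attached to C9. The other molecule is water, `[OH2:4]`. Its oxygen is O4, and of its two hydrogens, the one to follow is H4.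

And on the right? You find a single molecule, `[OH:7][O:6][C:9]([OH:4])(c1ccccc1Cl)c1ccccc1Cl`. Start at C9: the new bond C9-O4 joins the water oxygen to this carbon, and C9-O6 drops to a single bond. C9 now has four single bonds. Which group has O4 become? With O4-H4 lost, O4 is a hydroxyl group on C9, holding its one remaining hydrogen. Now look at the other end of the chain. The new bond O7-H4 makes O7 the end of a hydroperoxy group, attached to C9 through O6. What has become of the two formal charges? The product is drawn with none, on O6 or on O7.

Throughout this class two molecules become one; the two reaction energies told here are taken between the separate, relaxed molecules of the two sides, as the product side's energy less the reactant side's; geometries, harmonic frequencies and energies are all computed at B3LYP-D3(BJ)/def2-SVP in the gas phase. The correction of this step is +4.1 kcal/mol: its reaction energy is -41.1 kcal/mol in electronic energy and -37.0 kcal/mol with zero-point energy. Joining two molecules into one turns part of their free motion into vibrations; each vibration holds zero-point energy even at absolute zero, and the product side carries more of that energy. Over 22,029 computed steps of every class in which two molecules become one (up to 28 non-hydrogen atoms), the correction has a median of +4.5 kcal/mol, and four in five lie between +3.4 kcal/mol and +5.6 kcal/mol; where no class is known, add 4.5 kcal/mol to the electronic reaction energy and keep a margin of 1.1 kcal/mol. That count is mostly of cycloadditions, though, and a whole class of any kind can lie outside its margin. The 95 steps counted for this class have their median correction at +3.7 kcal/mol, and four in five of the corrections lie between +2.9 kcal/mol and +4.9 kcal/mol; this step lies inside that range. To estimate the reaction energy with zero-point energy of a further step of this class, add 3.7 kcal/mol to its electronic reaction energy and allow 1.2 kcal/mol (how far that range reaches from its median); neither margin says how accurate a reaction energy is at this level: each measures the spread of the correction. On this step, by the count of molecules alone, -41.1 kcal/mol plus 4.5 kcal/mol gives -36.6 kcal/mol, 0.4 kcal/mol from the computed -37.0 kcal/mol: inside the count's margin of 1.1 kcal/mol. The class's rule, worked likewise: -41.1 kcal/mol plus 3.7 kcal/mol gives -37.4 kcal/mol, 0.4 kcal/mol from the computed -37.0 kcal/mol, inside the class's margin of 1.2 kcal/mol; the two estimates are equally close.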